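`Cc1cccc([C:8]#[N+:6][S-:9])c1.CO[CH:1]=[CH2:7]>>CO[C@H:1]1[C:8](c2cccc(C)c2)=[N:6][S:9][CH2:7]1`

`Cc1cccc([C:8]#[N+:6][S-:9])c1.C[CH:1]=[CH2:7]>>Cc1cccc([C:8]2=[N:6][S:9][CH2:7][C@H:1]2C)c1`

As drawn, from left to right, either reaction is a 1,3-dipolar cycloaddition of a nitrile sulfide to an alkene.

One group is swapped between these two drawings: the methoxy member has a methoxy group on C1 of the alkene, and the methyl member has a methyl group on that carbon. C1 gains a bond in the reaction, and the swapped group sits directly on this reacting atom. The alkene is methyl vinyl ether in the methoxy member and propene in the methyl member, and its other carbon, C7, is a plain methylene end in each.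

The nitrile sulfide is the same reagent in both. It has a benzene ring with a methyl group meta to C8, and from the ring runs the chain of C8, N6 and S9. C8-N6 is drawn as a triple bond, N6 carries a formal positive charge and S9 a formal negative charge.

Two bonds form: C8-C1 and S9-C7. As drawn, no bond breaks outright. C1-C7 drops to a single bond and C8-N6 drops to a double bond. Each product is a five-membered ring of C1, C8, N6, S9 and C7, with the aryl group on C8 and the swapped group on C1, now a stereocentre.

A barrier means, for both members, the height above the separated molecules; one set of geometries, from B3LYP-D3(BJ)/def2-SVP, serves both levels; two barriers that lie 1.0 kcal/mol or less apart count as too close to call; the barriers are given in electronic energy, in the gas phase.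

For the methoxy member the barrier at B3LYP/def2-SVP is 17.5 kcal/mol, for the methyl member it is 15.2 kcal/mol; the gap is 2.3 kcal/mol, and the lower barrier is the methyl member's.

At B3LYP-D3(BJ)/def2-SVP the barrier is 8.4 kcal/mol for the methoxy member and 6.5 kcal/mol for the methyl member: the two lie 1.9 kcal/mol apart, and the methyl member has the lower barrier.

Going from B3LYP/def2-SVP to B3LYP-D3(BJ)/def2-SVP, the barrier of the methoxy member moves by -9.1 kcal/mol, that of the methyl member by -8.7 kcal/mol; taken as the methyl member's barrier less the methoxy member's, the gap is -2.3 kcal/mol at B3LYP/def2-SVP and -1.9 kcal/mol at B3LYP-D3(BJ)/def2-SVP, a move of 0.4 kcal/mol.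

Across 522 counted pairs of 364 reactions in this class, 9.3 kcal/mol is the median size of a barrier's move and 0.6 kcal/mol that of a gap's; eight of ten gaps move by 1.8 kcal/mol or less; 317 of the pairs have a gap that is called at B3LYP/def2-SVP: at B3LYP-D3(BJ)/def2-SVP the order is kept in 227 of these, turned round in 8 and too close to call in 82; this pair is among those counted.

Should a further pair of this class come up, the gap at B3LYP-D3(BJ)/def2-SVP is estimated as the gap at B3LYP/def2-SVP, plus or minus 1.8 kcal/mol in eight cases of ten; the barriers themselves move at least twice as far: 9.3 kcal/mol in the median against 0.6 kcal/mol; the 1.8 kcal/mol comes from the spread of the gaps' moves and says nothing of the error of either level.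

This pair's own move of the gap, 0.4 kcal/mol, lies within the 1.8 kcal/mol that covers eight cases of ten; the methyl member has the lower barrier at B3LYP/def2-SVP and at B3LYP-D3(BJ)/def2-SVP alike: the order holds.

How often such an estimate holds was counted on some computed cases of the class; for further cases it may hold less often.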